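`[H]/N=[C:5](/C)[NH2:9].C/[N:4]=[CH:7]/O`

Methyl groups sit next to the reacting centres on both sides of the reaction as drawn, one on C5 and one on N4, while C7 carries a hydroxyl group and a hydrogen: `[H]/N=[C:5](/C)[NH2:9].C/[N:4]=[CH:7]/O>>[H]/N=[C:5](/C)[N:4](C)[C@H:7](O)[NH2:9]`. A class means here the same pattern of bonds that form, break or change their order, between the same elements; its members are steps of two public data sets, computed anew. One molecule, `[H]/N=[C:5](/C)[NH2:9]`, is acetamidine: C5 is the central carbon of the amidine, bonded to its methyl group, to an imine nitrogen that bears one hydrogen, and to N9, an amino nitrogen with two hydrogens. The other molecule, `C/[N:4]=[CH:7]/O`, is an open chain of a methyl group, N4, C7 and a hydroxyl group. N4 is joined to C7 by a double bond and carries no hydrogen. C7 has the hydroxyl oxygen and one hydrogen as its other neighbours. At the saddle point C5, N9, C7 and N4 form a ring of four atoms. The new bonds are C7-N9 and N4-C5. C5-N9 breaks, which takes the amino group off the amidine carbon. C7-N4 drops to a single bond. No hydrogen changes its atom in this step, and N9 keeps both of its hydrogens. What is new in the product, `[H]/N=[C:5](/C)[N:4](C)[C@@H:7]([NH2:9])O`, is the pair of bonds at N4 and N9: N4 now bears its methyl group, C5 and C7, and C7 bears hydrogen, hydroxyl and N9 as a stereocentre in the drawing. C5 keeps its methyl group and its double bond to the imine nitrogen. On geometries from B3LYP-D3(BJ)/def2-SVP throughout: electronic energies in the gas phase, with barriers from the separated molecules. Between B3LYP/def2-SVP and B3LYP-D3(BJ)/def2-SVP this step's barrier moves by -7.0 kcal/mol: from 56.6 kcal/mol to 49.6 kcal/mol. Of its class 106 steps are computed alike: for them that move has a median of -6.7 kcal/mol, and eight of ten lie between -8.1 kcal/mol and -5.1 kcal/mol: this step lies inside that span. For a next step of this class computed alike: add the class's median to the barrier at B3LYP/def2-SVP and allow for 1.6 kcal/mol: in eight of ten or more of these steps the sum lay that near the barrier at B3LYP-D3(BJ)/def2-SVP. On this step itself 56.6 kcal/mol with the median added gives 49.9 kcal/mol, 0.3 kcal/mol from the 49.6 kcal/mol at B3LYP-D3(BJ)/def2-SVP: within that allowance; with nothing added the two barriers lie 7.0 kcal/mol apart; this step is one of the 106 steps counted.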